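`CC/[C:8]([CH:3]=[CH2:7])=[CH:4]/[CH:2]=[C:1]=O`

The reactant is an open chain of six carbons, C1, C2, C4, C8, C3 and C7, with a ketene group at C1, a methylene end at C7 and an ethyl group on C8: `CC/[C:8]([CH:3]=[CH2:7])=[CH:4]/[CH:2]=[C:1]=O>>CC[C:8]1=[CH:3][CH2:7][C:1](=O)[CH:2]=[CH:4]1`. As drawn, from left to right, this step is a six-electron ring closure of a dienylketene to a cyclohexa-2,4-dienone. The two reacting atoms are the chain ends: C1, the ketene carbon, carries the oxygen, and C7 carries two hydrogens. On the product side C1-C7 is the one new bond, and it closes a six-membered ring of C1, C2, C4, C8, C3 and C7. The drawing shows no atom parting from another. C1-C2 drops to a single bond, leaving C1 as a ring ketone carbon with its oxygen. C4-C8 drops to a single bond. C3-C7 drops to a single bond, leaving C7 as a ring methylene. C2-C4 rises to a double bond. C8-C3 rises to a double bond, and the ethyl group stands on one end of it. Throughout this class one molecule becomes another; each reaction energy is the difference between the reactant and the product, each at its lowest located minimum: what the product side has, less what the reactant side has; everything here is at B3LYP-D3(BJ)/def2-SVP in the gas phase, the geometries and harmonic frequencies too. This step has an electronic reaction energy of -26.2 kcal/mol; with zero-point energy it stands at -24.4 kcal/mol: a correction of +1.8 kcal/mol. Zero-point energy is what vibrations hold even at absolute zero; as many molecules leave as entered, and what changes is how stiff the vibrations are. For the 14,077 computed steps of whatever class in which one molecule becomes another, the largest with 26 non-hydrogen atoms, the middle one of the corrections is 0.0 kcal/mol; four in five stay between -0.9 kcal/mol and +1.8 kcal/mol; a step of an unknown class can go by its electronic reaction energy alone, give or take 1.8 kcal/mol. For the 127 steps counted in this class alone the correction has a median of +1.8 kcal/mol and spans +1.6 kcal/mol to +2.3 kcal/mol in four cases of five; the step told here stands inside that range. On a further step of the class the estimate of the reaction energy with zero-point energy is its electronic reaction energy plus 1.8 kcal/mol, give or take 0.5 kcal/mol, as far as that range reaches from the median; such a margin covers the correction alone and says nothing of how accurate either reaction energy is. Worked on this step, the rule by the count of molecules keeps -26.2 kcal/mol; computed: -24.4 kcal/mol; 1.8 kcal/mol apart, inside the count's margin of 1.8 kcal/mol. The class's rule on this step: -26.2 kcal/mol plus 1.8 kcal/mol gives -24.4 kcal/mol, which is the computed value to the tenth; the nearer estimate is the class's.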